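The groups beside the moving bond come first, and they are read from this drawing: `n1c([n:2]([c:10](-[c:3]2[c:8]([Cl:1])ccc[cH:6]2)[cH:5]1)[CH3:7])NC(=O)c1ncc[nH]1`. Around C10-C3, C8 bears a chlorine, C6 bears a hydrogen, N2 bears a methyl group and C5 bears a hydrogen. The bond C10-C3 joins a chlorine-bearing benzene ring to an imidazole ring; C6 and C8 belong to the benzene ring, while N2 and C5 belong to the imidazole ring. The labels H7, H6, H5 and Cl1 name atoms within those neighbouring groups, with H7 in the methyl group. The imidazole ring also carries an amide nitrogen on the carbon beside N2, and the carbonyl of that amide leads to an outer imidazole ring with a hydrogen on its ring nitrogen. That chain stands away from C10-C3. The motion is a biaryl-type turn through the plane. Each ring keeps all its atoms and bonds throughout, and start and end are drawn alike. OrbMol v2 (a neural network potential) gave the geometries and energies.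

The drawing leaves several matters open. Which atoms pair up as the rings pass each other? How far apart do the ring planes lie at each of the three points? Which contact is the tightest on each edge at the top? Do the bond and the angle beside it stretch or open on the way? How high does the barrier lie, and do the two ends lie level?

The pairing comes first. In the flat form N2 lines up with C6, and C5 with C8. At the outset the angle between the two ring planes is about 65°, at the top 7°, at the finish about 55°. The torsion angle N2-C10-C3-C8 measures -171° at the top. On the edge where N2 faces C6, the closest contact at the top is H7···H6 at 1.94 Å. On the edge where C5 faces C8, the closest contact at the top is H5···Cl1 at 2.42 Å. The local geometry at the bond completes the picture. C10-C3 moves from 1.47 Å at the outset to 1.48 Å at the top and to 1.47 Å at the finish. The angle N2-C10-C3 goes from 124° through 125° at the top to 122°.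

The energies come last. Barriers count from the first minimum, as gas-phase electronic energy, where nothing else is named. The passage costs a 9.2 kcal/mol barrier in electronic energy. A single initial conformer underlies the barrier. The calculation also gives 10.7 kcal/mol as the free energy of activation at 298 K (low modes after Grimme). End minus start comes to 0.9 kcal/mol in electronic energy, and the two count as level. The potential was trained to match ωB97M-V/def2-TZVPD. In free energy at 298 K, end minus start is 0.9 kcal/mol. This answer covers a single passage of the rings. The passage with N2 facing C8 was not computed.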